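`C[C:3]#[N+:7][O-:2].FC(F)(F)/[N:5]=[CH:4]/c1ccccc1`

One position varies in this series, the group on C3, and four groups are tried there: methyl, vinyl, bromo and trifluoromethyl. C3 belongs to a chain of three atoms, C3, N7 and O2, with a triple bond from C3 to N7, a formal positive charge on N7 and a formal negative charge on O2. The four partners that carry the group, named in the same sequence, are `CC#[N+][O-]`, `C=CC#[N+][O-]`, `[O-][N+]#CBr` and `[O-][N+]#CC(F)(F)F`. The molecule they meet is the same each time, `FC(F)(F)/[N:5]=[CH:4]/c1ccccc1`, with a double bond between N5 and C4, a trifluoromethyl group on N5 and a phenyl ring on C4.

What do all four members have in common? The reaction as drawn, here for the methyl member, is `C[C:3]#[N+:7][O-:2].FC(F)(F)/[N:5]=[CH:4]/c1ccccc1>>C[C:3]1=[N:7][O:2][C@H:4](c2ccccc2)[N:5]1C(F)(F)F`. C3-N5 and O2-C4 are the two new bonds, and they close the chain of three atoms and the pair N5 and C4 into one ring. C3-N7, triple as drawn, is double in the product, and N5-C4 drops to a single bond. Every member has this same set of changes, and at the transition state the reacting atoms form a ring of five atoms: C3, N5, C4, O2 and N7.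

Where does the difference sit? The varied group is bonded directly to C3, the atom that takes up the new bond to N5. O2, the atom that takes up the new bond to C4, lies at the other end of the chain. As drawn, the methyl, vinyl and trifluoromethyl groups are joined to C3 through a carbon atom, and the bromo group through a bromine atom. That carbon atom bears three hydrogens in the methyl group and three fluorines in the trifluoromethyl group, and in the vinyl group it is part of a carbon-carbon double bond. The ring size, the atoms that take up the new bonds and the place of the group are shared by all four members. What stays open is how high the barrier stands for each group, and which other quantity changes from member to member along with it.

How high is the barrier, then? The level is ωB97M-V/def2-TZVP//B3LYP-D3(BJ)/def2-SVP in the gas phase and the energies are given in electronic energy, unless something else is named; a barrier is counted from the separated molecules. As computed, in rising order of the barrier in electronic energy above the separated molecules at ωB97M-V/def2-TZVP//B3LYP-D3(BJ)/def2-SVP in the gas phase: the bromo member, 9.6 kcal/mol, and the methyl member, 10.0 kcal/mol, about the same; the vinyl member, 11.1 kcal/mol, and the trifluoromethyl member, 11.2 kcal/mol, about the same. The whole series spans a range of 1.6 kcal/mol between the lowest and the highest value of the barrier in electronic energy above the separated molecules at ωB97M-V/def2-TZVP//B3LYP-D3(BJ)/def2-SVP in the gas phase in the series.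

The next quantity to ask about is the energy of the whole step, from reactants to product. In the calculation, in rising order of the reaction energy in electronic energy between the separate, relaxed molecules of the two sides at ωB97M-V/def2-TZVP//B3LYP-D3(BJ)/def2-SVP in the gas phase: the bromo member, -42.7 kcal/mol; the trifluoromethyl member, -40.8 kcal/mol, and the methyl member, -40.1 kcal/mol, about the same; the vinyl member, -38.0 kcal/mol. Does the reaction energy go along with the barrier here? Among the four members, in every pair that differs in both, the lower barrier in electronic energy above the separated molecules at ωB97M-V/def2-TZVP//B3LYP-D3(BJ)/def2-SVP in the gas phase goes with the lower reaction energy between the separate, relaxed molecules of the two sides; in one further pair the barrier differs though the reaction energy does not.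

Next come the distances at the transition state. C3 bears the varied group, and its new partner is N5. The optimised structures have a C3-N5 distance of 2.04 Å at the transition state of the methyl member and a C3-N5 distance of 2.02 Å at the transition state of the vinyl member. The remaining two have a C3-N5 distance of 2.05 Å at the transition state of the bromo member and a C3-N5 distance of 1.99 Å at the transition state of the trifluoromethyl member.

The other new bond joins O2 to C4. Across the four computed structures, in rising order of the length of O2-C4 at the transition state: the methyl member, 2.21 Å; the vinyl member, 2.27 Å; the bromo member, 2.31 Å; the trifluoromethyl member, 2.48 Å. Does the O2-C4 distance go along with the barrier here? Among the four members, in three of the four pairs that differ in both, the lower barrier in electronic energy above the separated molecules at ωB97M-V/def2-TZVP//B3LYP-D3(BJ)/def2-SVP in the gas phase goes with the shorter O2-C4 distance at the transition state, in the other one with the longer.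

Bond orders come next, and the bond orders are of Wiberg's kind, in the IAO basis, at B3LYP-D3(BJ)/def2-SVP. How far has the reaction come at the transition state, judged by them? On the calculation's count, the transition state is early in all four members.

Which of the two new bonds has come further in each member? Take the methyl member. C3-N5 has covered 32% of the way to its product bond order at the transition state of the methyl member, and O2-C4 has covered 27% of the way to its product bond order. C3-N5 and O2-C4 are about equally far along at the transition state of the methyl member.

The vinyl group brings a carbon-carbon double bond to C3. C3-N5 has covered 34% of the way to its product bond order at the transition state of the vinyl member, and O2-C4 has covered 25% of the way to its product bond order.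

The bromo group puts a bromine atom on C3. C3-N5 has covered 31% of the way to its product bond order at the transition state of the bromo member, and O2-C4 has covered 22% of the way to its product bond order.

The trifluoromethyl group puts three fluorines on the carbon next to C3. C3-N5 has covered 33% of the way to its product bond order at the transition state of the trifluoromethyl member, and O2-C4 has covered 18% of the way to its product bond order. C3-N5 is further along than O2-C4 at the transition state of the trifluoromethyl member.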